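In `COC[C:1](=[CH2:3])[N-:2][N+:6]#[C:7]C>>COC[C:1]1=[N:2][N:6]=[C:7](C)[CH2:3]1`, a methoxymethyl group sits on C1, the vinyl carbon that bears N2, and a methyl group sits on C7, the nitrile carbon. C3 is a terminal methylene carbon with two hydrogens. The reactant is an N-vinyl nitrile imine: a chain of five atoms runs from C3 through a carbon-carbon double bond to C1, on to N2, which carries the formal negative charge, and then to N6, which carries the formal positive charge and is triple-bonded to C7. In the reaction the two ends of this chain join: C7-C3 forms, C1-C3 drops to a single bond, N2-C1 rises to a double bond, and C7-N6 goes from a triple to a double bond. The product carries no formal charges, and its new ring has five atoms. C3 is now a ring methylene group joined to C1 and C7.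

For this reaction's class there is a card (the numbers of one class's reactions, counted together), made from 36 reactions that we computed ourselves; as drawn, each is a 1,5-electrocyclisation of an N-vinyl nitrile imine; they all start from an N-vinyl nitrile imine with methyl on the nitrile carbon and a group on the vinyl carbon that bears nitrogen. Electronic energies throughout, at ωB97M-V/def2-TZVP//B3LYP-D3(BJ)/def2-SVP in the gas phase; barriers are measured from the minimum at the reactant end of the path. The card's median barrier is 14.4 kcal/mol, and eight of ten of its barriers lie between 12.4 kcal/mol and 15.4 kcal/mol. The card checks itself: one member is left out and estimated by the median of the rest, and so each in turn; the mean miss is 0.9 kcal/mol, and 86% of the members are met within two kcal/mol. For this reaction the estimate, the median of the other members, is 14.4 kcal/mol. Computed for this reaction itself, the barrier is 14.2 kcal/mol. Of the card's barriers eight in ten fill a range, and this one lies inside it. By 0.2 kcal/mol the estimate is too high: a miss smaller than the card's mean error, 0.9 kcal/mol. At the saddle point, in eight of ten of the card's reactions C7-C3 measures between 2.40 Å and 2.48 Å; the card's estimate is 2.42 Å, the calculated length 2.41 Å.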